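In `F/[CH:2]=[CH:6]/[CH+]/[CH:9]=[CH:7]/F>>F[C@@H:2]1[CH+:6]C=[CH:9][C@H:7]1F`, the one bond that has to be made is C2-C7, and it joins the two fluorine-bearing ends of the chain. No bond is drawn as breaking. In the drawing, C2-C6 drops to a single bond, and C9-C7 drops to a single bond as well, while the bond between the central carbon and C9 rises to a double bond. The positive charge, drawn on the central carbon of the open chain, is drawn on C6 in the ring. The product is drawn as a five-membered ring with its two fluorines on neighbouring carbons. As drawn, from left to right, this step is a 4 pi electrocyclic ring closure of a pentadienyl cation.

The drawing stops there, and what it leaves open is a matter of energy. How high is the saddle point between the open cation and the ring? Is that height a single number, or does it move with the level of theory used to evaluate the same structures? What happens to it when a continuum medium surrounds the cation? And where does the step end relative to where it began?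

Unless something else is named, an energy here is an electronic energy at ωB97M-V/def2-TZVP on geometries from B3LYP-D3(BJ)/def2-SVP in the gas phase, and a barrier is counted from the reactant at its lowest located minimum. In the calculation, the closure at C2-C7 has a barrier in electronic energy above the reactant at its lowest located minimum at ωB97M-V/def2-TZVP//B3LYP-D3(BJ)/def2-SVP in the gas phase that comes to 16.3 kcal/mol.

That figure is one of several for one and the same saddle point. Holding the structures fixed and changing only the evaluation of the energy gives a row of them. With the saddle point and the minima on both sides kept as optimised at B3LYP-D3(BJ)/def2-SVP, the barrier in electronic energy above the reactant at its lowest located minimum in the gas phase comes to 21.3 kcal/mol at B3LYP-D3(BJ)/def2-SVP, 20.3 kcal/mol at B3LYP-D3(BJ)/6-31G(d), 17.1 kcal/mol at M06-2X/6-311+G(d,p) and 16.3 kcal/mol at ωB97M-V/def2-TZVP. Taken as a shift, going from B3LYP-D3(BJ)/def2-SVP to M06-2X/6-311+G(d,p)//B3LYP-D3(BJ)/def2-SVP, in electronic energy in the gas phase, lowers the barrier, counted from the reactant at its lowest located minimum, by 4.2 kcal/mol. Each figure is tied to the level it names.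

The medium is a separate variable, and here it is varied at the level of the geometries. Two continuum models of a first solvent give one shift each. Going from the gas phase to a conductor-like polarizable continuum model of toluene at B3LYP-D3(BJ)/def2-SVP, in electronic energy, lowers the barrier, counted from the reactant at its lowest located minimum, by 1.7 kcal/mol, and going from the gas phase to the SMD (solvation model based on density) continuum model of toluene at B3LYP-D3(BJ)/def2-SVP, in electronic energy, lowers the barrier, counted from the reactant at its lowest located minimum, by 3.0 kcal/mol. The same pair of models then goes to a second solvent. Going from the gas phase to a conductor-like polarizable continuum model of acetonitrile at B3LYP-D3(BJ)/def2-SVP, in electronic energy, lowers the barrier, counted from the reactant at its lowest located minimum, by 2.7 kcal/mol, and going from the gas phase to the SMD (solvation model based on density) continuum model of acetonitrile at B3LYP-D3(BJ)/def2-SVP, in electronic energy, lowers the barrier, counted from the reactant at its lowest located minimum, by 4.3 kcal/mol.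

There remains the question of where the path arrives, and the two ends are compared at two of these levels. The closure has a 5.9 kcal/mol reaction energy in electronic energy between the minima at the two ends of the path at B3LYP-D3(BJ)/def2-SVP in the gas phase. The same closure has a -0.7 kcal/mol reaction energy in electronic energy between the minima at the two ends of the path at ωB97M-V/def2-TZVP//B3LYP-D3(BJ)/def2-SVP in the gas phase.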